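`C[C:3](C)=[CH:2][CH2:5][O:4][S@@:8](=O)c1ccc([N+](=O)[O-])cc1>>C[C:3](C)([CH:2]=[CH2:5])[S:8](=O)(c1ccc([N+](=O)[O-])cc1)=[O:4]`

`C[C:3](C)=[CH:2][CH2:5][O:4][S@:8](=O)c1ccco1>>C[C:3](C)([CH:2]=[CH2:5])[S:8](=O)(c1ccco1)=[O:4]`

One class holds both reactions shown: taken from left to right as drawn, either one is a [2,3] rearrangement of an allyl sulfinate to an allyl sulfone.

Both reactions have in common the chain of atoms C3, C2, C5, O4 and S8, with two methyl groups on C3 and a second, unlabelled oxygen doubly bonded to S8. On the left-hand side of the 4-nitrophenyl member and of the 2-furyl member stands an open-chain allyl sulfinate: C3 is doubly bonded to C2, C2 carries the methylene carbon C5, and C5 is tied through O4 to S8. On the right-hand side stands an allyl sulfone, in which S8 is attached directly to C3. C3-S8 forms, and C3 becomes a quaternary carbon bearing two methyl groups, C2 and S8. C5-O4 breaks, and C5 is now the terminal carbon of a vinyl group. C2-C5 rises to a double bond, C3-C2 drops to a single bond, and O4-S8 rises to a double bond. The one group changed from one member to the other is the group on S8: a 4-nitrophenyl ring in the 4-nitrophenyl member, a 2-furyl ring in the 2-furyl member. On each side of both reactions, a ring carbon of this group is bonded directly to S8, an atom whose bonds change. The nitro group stands on the ring carbon opposite the one bonded to S8. In the 2-furyl member, S8 is bonded to the ring carbon next to the ring oxygen.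

A difference of 1.0 kcal/mol or less is too close to call; above that, the lower reaction energy is the more negative or less positive one; what is compared throughout is the electronic reaction energy in the gas phase; structures are not part of the comparison: reactants and products are those optimised at B3LYP-D3(BJ)/def2-SVP for both levels; a reaction energy is, for both members, the difference between the reactant and the product, each at its lowest located minimum, left-hand side subtracted from right-hand side.

For the reaction energy at B3LYP-D3(BJ)/def2-SVP the calculation returns 0.9 kcal/mol for the 4-nitrophenyl member and 5.7 kcal/mol for the 2-furyl member; the 4-nitrophenyl member's reaction energy is the lower of the two, by 4.8 kcal/mol.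

Taken at B3LYP-D3(BJ)/def2-TZVP, the reaction energy is -11.0 kcal/mol in the 4-nitrophenyl member's case and -6.5 kcal/mol in the 2-furyl member's; the 4-nitrophenyl member's reaction energy is the lower of the two, by 4.5 kcal/mol.

Run the 2-furyl member's reaction forwards and the 4-nitrophenyl member's backwards, on paper: the energy of that exchange is the 2-furyl member's reaction energy less the 4-nitrophenyl member's.

The 4-nitrophenyl member's reaction energy shifts by -11.9 kcal/mol between B3LYP-D3(BJ)/def2-SVP and B3LYP-D3(BJ)/def2-TZVP; the 2-furyl member's shifts by -12.2 kcal/mol: the difference goes from +4.8 kcal/mol to +4.5 kcal/mol, a change of 0.3 kcal/mol.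

From 66 reactions of this class 98 pairs were formed and counted: 0.4 kcal/mol is the median size of a difference's change, 14.0 kcal/mol that of a reaction energy's shift; in eight pairs out of ten the change is 0.8 kcal/mol or less; a lower member is named at B3LYP-D3(BJ)/def2-SVP in 62 pairs; at B3LYP-D3(BJ)/def2-TZVP that member stays lower in 54, gives way in none, and the call is too close in 8; the pairs counted for the class include this pair.

If a pair is a new one of this class, the difference at B3LYP-D3(BJ)/def2-SVP is kept as the estimate at B3LYP-D3(BJ)/def2-TZVP, with 0.8 kcal/mol either way covering eight cases out of ten; of the 62 ranked pairs the ranking survives in 54; single reaction energies are shifted at least twice as much, 14.0 kcal/mol against 0.4 kcal/mol in the median; the accuracy of either level is not what these counts test.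

Carried over unchanged, this pair's difference would be off by 0.3 kcal/mol, within the 0.8 kcal/mol allowed; and the 4-nitrophenyl member keeps the lower reaction energy from B3LYP-D3(BJ)/def2-SVP to B3LYP-D3(BJ)/def2-TZVP.

How often such an estimate holds was counted on some computed cases of the class; for further cases it may hold less often.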